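`O=[C:2]1[CH2:9][C@:6](c2ccccc2)(c2cccnc2)[O:7]1`

Take the structure as drawn and start at C6. It carries a phenyl group and a pyridyl group, and its other two bonds go to O7 and to the methylene carbon C9. You will also see that C6 is drawn as a stereocentre. Next to C9 stands C2, a carbonyl carbon, and C2 is tied back to O7. The drawn reactant holds a four-membered ring. Walk round it and you meet C2, C9, C6 and O7, with the carbonyl oxygen outside the ring on C2. So one ring carbon bears both aryl groups, one is a methylene, one is the carbonyl carbon, and the fourth ring member is an oxygen.

Now write down what happens to this ring: `O=[C:2]1[CH2:9][C@:6](c2ccccc2)(c2cccnc2)[O:7]1>>O=[C:2]=[O:7].c1ccc([C:6](c2cccnc2)=[CH2:9])cc1`.

As drawn, from left to right, this step is a loss of carbon dioxide from a beta-lactone ([2+2] cycloreversion to an alkene).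

Compare the two sides and you can read off the bonds for yourself. C9-C2 breaks, and C6-O7 breaks. C9-C6 rises to a double bond. That is the alkene on the right, with both aryl groups on C6 and a methylene end at C9. O7-C2 rises to a double bond as well, and C2 leaves with O7 and the carbonyl oxygen.

Which of the two breaking bonds should give way first? The forecaster reasoned that C6-O7 would lead. Stretching it should develop carbocation character at C6, and the phenyl and pyridyl groups should stabilize that charge. The forecaster argued that the departing oxygen would be stabilized by the adjacent carbonyl group. Breaking C9-C2 first would place an unstabilized carbanion or radical on a methylene carbon. C9-C2 was expected to go once C6-O7 was essentially gone.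

Where along the path should the saddle lie? The forecaster judged that C9-C2 would still be intact there and that the transition state would be central. And what shape should the path have? The forecaster pictured a single transition state with two distinct phases of bond breaking, and it concluded that the path would run in two stages. How high should the climb be? The forecaster argued that forming carbon dioxide would make the step strongly exothermic and would lower the barrier, and it expected the two aryl groups to lower it further.

Now put those expectations aside and walk along the path as the calculation traces it. Barriers are counted from the minimum at the reactant end of the path; unless something else is named they are given in electronic energy, in the gas phase, at B3LYP-D3(BJ)/def2-SVP. Bond orders are Wiberg bond orders in the IAO basis and charges are IAO charges.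

Keep your eye on the two ring bonds that break, C9-C2 and C6-O7, and stop on the climb toward the saddle. 49% into the stretch of the path in which the bonds change, the electronic energy at B3LYP-D3(BJ)/def2-SVP in the gas phase stands at 26.7 kcal/mol above the minimum at the reactant end of the path; C9-C2 is 1.61 Å long (bond order 0.80), C6-O7 is 2.23 Å long (0.25).

How high is the top? The saddle of this step stands at a 27.5 kcal/mol barrier in electronic energy above the minimum at the reactant end of the path at B3LYP-D3(BJ)/def2-SVP in the gas phase. Beside it stands a 34.9 kcal/mol barrier in electronic energy above the minimum at the reactant end of the path at ωB97M-V/def2-TZVP//B3LYP-D3(BJ)/def2-SVP in the gas phase. On the height of the climb, the blind forecast of 33.0 kcal/mol for the barrier in electronic energy above the minimum at the reactant end of the path at B3LYP-D3(BJ)/def2-SVP in the gas phase was 5.5 kcal/mol too high.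

Where does the transition state lie? The transition state comes at 56% of the stretch of the path in which the bonds change. The blind forecast that the transition state would be central holds: judged by how far the bond changes have come, the transition state is central.

Do the two ring bonds change together or one after the other? Take each bond in turn. C6-O7 reaches half of its change at 35% of the stretch of the path in which the bonds change. C9-C2 reaches half of its change at 67% of that stretch. Then the sequence: the blind forecast that C6-O7 would change before C9-C2 along the path holds: along the path C9-C2 lags behind C6-O7.

And the shape of the whole path? The forecast that the path would run in two stages does not hold: the path has a single stage.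

Now go on beyond the saddle and look again at the same two ring bonds, and at the energy. 73% into the stretch of the path in which the bonds change, the electronic energy at B3LYP-D3(BJ)/def2-SVP in the gas phase stands at 20.2 kcal/mol above the minimum at the reactant end of the path; C9-C2 is 1.89 Å long (bond order 0.37), C6-O7 is 2.41 Å long (0.03).

At 73% of that stretch the path is not yet at its end: the energy there lies 37.6 kcal/mol above the minimum at the product end of the path. The step has a reaction energy in electronic energy between the minima at the two ends of the path at B3LYP-D3(BJ)/def2-SVP in the gas phase that comes to -17.4 kcal/mol.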